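`COc1cccc(-c2ccc(-[c:8]3[n:2][s:7][c:3](=O)[o:5]3)o2)c1`

The bonds to break are C8-O5 and S7-C3, and C8-N2 and C3-O5 are the two that gain order, all in `COc1cccc(-c2ccc(-[c:8]3[n:2][s:7][c:3](=O)[o:5]3)o2)c1>>COc1cccc(-c2ccc([C:8]#[N+:2][S-:7])o2)c1.O=[C:3]=[O:5]`.

The step drawn here, read from left to right, is a loss of carbon dioxide from a 1,3,4-oxathiazol-2-one to a nitrile sulfide.

The reactant is one molecule with three rings in a row. At one end stands a benzene ring carrying a methoxy group, meta to its link to the next ring. That next ring is a furan, joined through a carbon next to the furan oxygen. The carbon on the other side of that oxygen carries C8, and C8 belongs to the third ring, the five-membered heterocycle that reacts. Going round this ring: C8, N2, S7, C3, O5, and back to C8. C3 carries an exocyclic carbonyl oxygen, so its three neighbours are S7, O5 and that oxygen. C8 bears no hydrogen; its three neighbours are N2, O5 and the furan carbon. N2 and S7 bear nothing beyond their ring neighbours.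

With C8-O5 and S7-C3 broken, the ring is open at two places and comes apart into two molecules. One is C3 with O5 and the carbonyl oxygen: C3-O5 rises to a double bond, and this piece of the ring leaves as carbon dioxide. The other keeps the furan and the methoxy-bearing benzene ring as drawn and now ends in an open chain of C8, N2 and S7: C8-N2 is drawn as a triple bond, N2 has a formal positive charge, and S7, now terminal, has a formal negative charge.

Electronic energies in the gas phase, barriers from the reactant at its lowest located minimum; both levels on geometries from B3LYP-D3(BJ)/def2-SVP.

This step's barrier is 35.1 kcal/mol at B3LYP/def2-SVP and 34.9 kcal/mol at B3LYP-D3(BJ)/def2-SVP: it moves by -0.2 kcal/mol.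

Its class, 97 steps computed alike, has a median of -0.2 kcal/mol for that change, with eight of ten from -0.4 kcal/mol to -0.1 kcal/mol: this step lies inside that span.

Between B3LYP/def2-SVP and B3LYP-D3(BJ)/def2-SVP the class's median move is small, -0.2 kcal/mol: on a next step of this class computed alike it is the allowance that counts: 0.2 kcal/mol around the barrier at B3LYP/def2-SVP with the median added, as in eight of ten or more of these steps.

For this step the sum is 34.9 kcal/mol and the barrier at B3LYP-D3(BJ)/def2-SVP 34.9 kcal/mol: 0.0 kcal/mol apart, within the allowance. This step's barrier is better taken from ωB97M-V/def2-TZVP, which on the same geometries gives 42.7 kcal/mol.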